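Let us begin with what the forecaster could see: two structures, the bonds that change, the level, the medium and the questions put to it. It could see no number of the calculation, and we will keep those off the board for a while too.

Here is the step as drawn: `C[N+:7](C)([CH2:3][C:5](C(F)F)=[CH2:6])[O-:2]>>C[N:7](C)[O:2][CH2:6][C:5](C(F)F)=[CH2:3]`. On the left, N7 carries two methyl groups and a formal positive charge, and O2 sits on N7 with a formal negative charge. C3 links N7 to C5, C5 bears the difluoromethyl group, and C5 is doubly bonded to C6. On the right, O2 sits on C6, N7 stays on O2 and has lost its formal charge, and the double bond runs from C5 to C3. So C6-O2 forms and C3-N7 breaks, while C5-C3 rises to a double bond and C6-C5 drops to a single bond.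

As drawn, from left to right, this step is a [2,3]-Meisenheimer rearrangement of an allylic amine oxide.

What can we reason from this much? The forecaster reasoned that the anionic oxygen should be a good nucleophile for the alkene terminus. It reasoned that the quaternary nitrogen should be a good leaving group from C3. The forecaster expected the difluoromethyl group to make the alkene somewhat less nucleophilic toward the oxygen, but this mistakes the roles: the oxygen is the nucleophile here, and the alkene is the electrophile. From this mistaken premise it guessed a barrier slightly raised by that electron-poor alkene. The forecaster reasoned that the step should release free energy, since a neutral product replaces a zwitterion. It concluded that the transition state should come somewhat before the midpoint. The forecaster expected C3-N7 to be stretched beyond its normal length at that point, and it expected C6-O2 to be still long. On balance the forecaster judged the transition state early.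

Now we turn to the calculation. The transition state comes with a single imaginary frequency of 205i cm-1, and the path runs in one stage. Let us watch how the atoms move there: C6-O2 makes up 70% of the stretching of the two forming and breaking bonds in the imaginary mode, and C3-N7 makes up 30% of the stretching of the two forming and breaking bonds in the imaginary mode.

We take the breaking bond next, which begins with a C3-N7 distance of 1.53 Å at the reactant end of the path. The optimised structure of the transition state has a C3-N7 distance of 2.13 Å at the transition state. The forecast of 2.05 Å for C3-N7 was 0.08 Å too short, which counts as a hit.

For the forming bond we start from the other side, where the product end of the path has a C6-O2 distance of 1.42 Å at the product end of the path. Coming back along the path, the two atoms stand at a C6-O2 distance of 2.09 Å at the transition state. The forecast of 2.15 Å for C6-O2 was 0.06 Å too long, which counts as a hit.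

To say how far each bond has come, we need one convention: by bond order is meant the Wiberg bond order in the IAO basis, by charge the IAO charge, at B3LYP-D3(BJ)/def2-SVP. The two bonds on the board stand at C3-N7 with a bond order of 0.38 at the transition state and C6-O2 with a bond order of 0.36. In the carbon chain we find C5-C3 with a bond order of 1.38 and C6-C5 with a bond order of 1.48. The charges belong on the board as well, and O2 goes from -0.71 e on O2 at the reactant end of the path to -0.45 e on O2 at the transition state. N7 goes from 0.29 e on N7 at the reactant end of the path to 0.16 e on N7 at the transition state.

Put as progress, C3-N7 has made 58% of its change in bond order, and C6-O2 has made 35% of its change in bond order. C3-N7 is further along than C6-O2 at the transition state. On average the two forming and breaking bonds stand at 46% of their change in bond order at the transition state. The calculation also assigns a synchronicity of 0.76 at the transition state. As to the look of the transition state, the blind forecast that the transition state would be early does not hold: this is a central transition state.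

That leaves the energies, and we fix their convention now: energies are given in free energy (low modes after Grimme, 1 atm) at M06-2X/def2-TZVP//B3LYP-D3(BJ)/def2-SVP in the gas phase and a barrier is counted from the minimum at the reactant end of the path, unless something else is named. The two ends of the path come first, with a reaction energy of -10.7 kcal/mol in free energy (low modes after Grimme, 1 atm) between the minima at the two ends of the path at M06-2X/def2-TZVP//B3LYP-D3(BJ)/def2-SVP in the gas phase.

Then comes the climb. Level after level on the same structures (the saddle point and the minima on both sides, from B3LYP-D3(BJ)/def2-SVP), the barrier in free energy (low modes after Grimme, 1 atm) above the minimum at the reactant end of the path in the gas phase reads 9.7 kcal/mol at B3LYP-D3(BJ)/def2-SVP, 11.0 kcal/mol at B3LYP-D3(BJ)/6-31G(d), 21.0 kcal/mol at M06-2X/6-311+G(d,p), 18.7 kcal/mol at ωB97X-D/def2-TZVP and 21.5 kcal/mol at M06-2X/def2-TZVP. The blind forecast of 23.0 kcal/mol for the barrier in free energy (low modes after Grimme, 1 atm) above the minimum at the reactant end of the path at M06-2X/def2-TZVP//B3LYP-D3(BJ)/def2-SVP in the gas phase was 1.5 kcal/mol too high, which counts as a hit.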